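For the step `C[C:5](C)=[O+:7][CH2:4][CH2:2][C:3](C(F)(F)F)=[CH2:8]>>C[C:5](C)([CH2:8][C:3](C(F)(F)F)=[CH2:2])[O+:7]=[CH2:4]`, how high is the barrier, how long are C5-C8 and C4-C2 at the transition state, and toward which end of the path does that transition state lie?

On seeing the structures the forecaster judged that two methyl groups on C5 would stabilize the oxocarbenium ion of the reactant. It reasoned that the methylene oxocarbenium ion at C4 in the product would have no alkyl stabilization.

The step drawn here, read from left to right, is a gas-phase 2-oxonia-Cope rearrangement of an isolated homoallyl oxocarbenium ion.

The drawn structures show what has to change. C5-C8 forms and C4-C2 breaks. C5-O7 drops to a single bond and O7-C4 rises to a double bond. On the other side of the array, C3-C8 drops to a single bond and C2-C3 rises to a double bond. C3 bears the trifluoromethyl group in both structures, and C5 keeps its two methyl groups.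

The forecaster concluded that the cation would end up much less stabilized. The step should therefore be endothermic. The forecaster pictured positive charge spreading partly onto C2, C3 and C8 at the transition state. It argued that the electron-withdrawing trifluoromethyl group on C3 would resist this charge and raise the barrier. The forecaster reasoned that an uphill step would push the transition state toward the product side. It expected a late transition state. By then C5-C8 should be fairly short and C4-C2 should be well stretched. The forecaster inferred from all this one value for the barrier and one value for each of the two lengths.

Energies are given in electronic energy at ωB97X-D/def2-TZVP//B3LYP-D3(BJ)/def2-SVP in the gas phase, unless something else is named, and a barrier is counted from the minimum at the reactant end of the path.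

What does the step cost from one end to the other? The calculation gives a reaction energy of 21.5 kcal/mol in electronic energy between the minima at the two ends of the path at ωB97X-D/def2-TZVP//B3LYP-D3(BJ)/def2-SVP in the gas phase.

How high is the barrier on the way there? On the geometries optimised at B3LYP-D3(BJ)/def2-SVP, the saddle point's and those of the minima on both sides, the barrier in electronic energy above the minimum at the reactant end of the path in the gas phase comes to 21.1 kcal/mol at B3LYP-D3(BJ)/def2-SVP, 22.3 kcal/mol at B3LYP/6-31G(d), 18.4 kcal/mol at M06-2X/6-31G(d), 19.0 kcal/mol at PBE0-D3(BJ)/def2-SVP and 21.8 kcal/mol at ωB97X-D/def2-TZVP. The blind forecast of 19.0 kcal/mol for the barrier in electronic energy above the minimum at the reactant end of the path at ωB97X-D/def2-TZVP//B3LYP-D3(BJ)/def2-SVP in the gas phase was 2.8 kcal/mol too low.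

The geometry comes next, beginning with the new bond. The optimised structure has a C5-C8 distance of 1.62 Å at the transition state, and the path ends with a C5-C8 distance of 1.57 Å at the product end of the path in the other direction of travel. The blind forecast of 2.05 Å for C5-C8 at the transition state was 0.43 Å too long.

The bond that breaks begins with a C4-C2 distance of 1.52 Å at the reactant end of the path and reaches a C4-C2 distance of 1.99 Å at the transition state. The forecast of 2.20 Å for C4-C2 was 0.21 Å too long.

The six reacting atoms form a ring at the transition state, and its shape is a chair.

How far has the electronic change gone at that point? The charges are IAO charges and the bond orders are of Wiberg's kind, in the IAO basis, at B3LYP-D3(BJ)/def2-SVP.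

Start with the two carbons that trade the cationic double bond to oxygen. The calculation assigns a charge of 0.45 e on C5 at the reactant end of the path, then a charge of 0.25 e on C5 at the transition state. For the methylene carbon bound to oxygen, the same two points of the path carry a charge of -0.05 e on C4 at the reactant end of the path and a charge of 0.06 e on C4 at the transition state.

The bond orders go through the ring one side at a time. For the two bonds named in the question, the saddle structure has a bond order of 0.85 for C5-C8 and a bond order of 0.46 for C4-C2. On the oxygen side of the ring there are a bond order of 0.90 for C5-O7 and a bond order of 1.27 for O7-C4. On the side of the trifluoromethyl group there are a bond order of 1.12 for C3-C8 and a bond order of 1.48 for C2-C3.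

Measured against the whole path, C5-C8 stands at 90% of its change in bond order, and C4-C2 stands at 62% of its change in bond order. C5-C8 is further along than C4-C2 at the transition state. The two forming and breaking bonds have made 76% of their change in bond order on average at the transition state, with a synchronicity of 0.82 at the transition state.

The blind forecast that the transition state would be late holds: the transition state is late.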